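Start with what the drawing shows. In the reactant `[H]/N=[C:6](/N)[N:2](C)/[C:4](O)=[N:5]/[H]`, N2 carries a methyl group and sits between two carbons. One is C6, which bears an amino group and an imine nitrogen with its hydrogen. The other is C4, which bears a hydroxyl group and is double-bonded to N5, an imine nitrogen that also holds one hydrogen. In the product `[H]/N=[C:6](/N)[NH:5]/[C:4](O)=[N:2]/C`, the amidine carbon C6 has changed partners: it now hangs on N5, which keeps its hydrogen, while N2 keeps its methyl group and is drawn with the double bond to C4.

So the bookkeeping is short. C6-N5 forms, and N2-C6 breaks. N2-C4 rises to a double bond, and C4-N5 drops to a single bond. The whole amidine unit moves from one nitrogen of the C4 centre to the other, and C4 itself keeps its hydroxyl group throughout. At the saddle point the reacting atoms N2, C4, N5 and C6 form a ring of four atoms.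

The saddle point and the minima on both sides of it were optimised at B3LYP-D3(BJ)/def2-SVP in the gas phase; the other levels are single points on those geometries. Two things are open. How high is the climb for moving C6 across this ring of four atoms? And how does that number differ when another level evaluates the same structures?

A word on conventions before any energy: unless something else is named, an energy here is an electronic energy at B3LYP-D3(BJ)/def2-SVP in the gas phase, and a barrier is counted from the minimum at the reactant end of the path.

The shifts come before the barriers. Take away the dispersion term and keep the rest of the name: set against B3LYP-D3(BJ)/def2-SVP, B3LYP/def2-SVP//B3LYP-D3(BJ)/def2-SVP moves the barrier, counted from the minimum at the reactant end of the path, by 0.9 kcal/mol, which counts as about the same, both in electronic energy in the gas phase. Next comes the level with a different name in both parts: set against B3LYP-D3(BJ)/def2-SVP, ωB97M-V/def2-TZVP//B3LYP-D3(BJ)/def2-SVP moves the barrier, counted from the minimum at the reactant end of the path, by 0.6 kcal/mol, which counts as about the same, both in electronic energy in the gas phase.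

Now the barriers, in that order of levels: on the geometries optimised at B3LYP-D3(BJ)/def2-SVP, the saddle point's and those of the minima on both sides, the barrier in electronic energy above the minimum at the reactant end of the path in the gas phase comes to 52.3 kcal/mol at B3LYP-D3(BJ)/def2-SVP, 51.4 kcal/mol at B3LYP/def2-SVP and 51.7 kcal/mol at ωB97M-V/def2-TZVP.

That leaves the question of where the product minimum lies against the reactant minimum. At the geometry's own level the calculation finds a -0.1 kcal/mol reaction energy in electronic energy between the minima at the two ends of the path at B3LYP-D3(BJ)/def2-SVP in the gas phase. The second level returns a -1.2 kcal/mol reaction energy in electronic energy between the minima at the two ends of the path at B3LYP/def2-SVP//B3LYP-D3(BJ)/def2-SVP in the gas phase. For the third level the result is a 0.1 kcal/mol reaction energy in electronic energy between the minima at the two ends of the path at ωB97M-V/def2-TZVP//B3LYP-D3(BJ)/def2-SVP in the gas phase.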